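Which bonds change when this dioxazolone gives off carbon dioxide, and what should I allow for on its barrier?

Let us begin with the groups that sit at the reacting atoms as drawn: `O=[N+]([O-])c1cccc(-c2cc[c:2](-[c:5]3[n:7][o:4][c:9](=O)[o:6]3)cn2)c1>>O=[C:9]=[O:4].O=[N+]([O-])c1cccc(-c2cc[c:2]([N:7]=[C:5]=[O:6])cn2)c1`. As drawn, from left to right, this step is a loss of carbon dioxide from a dioxazolone to an isocyanate (the Lossen type).

The reactant holds three rings linked in a chain. A benzene ring bears a nitro group and, meta to it, a pyridine ring. The pyridine carbon C2 stands para to the carbon joined to that benzene ring, and one ring carbon separates C2 from the pyridine nitrogen. C2 carries the third ring, the five-membered dioxazolone, through the C2-C5 bond. In that ring, C5 is bonded to C2, N7 and O6, with a double bond to N7. N7 has a single bond to O4 and bears no further group. O4 and O6 are both bonded to C9, which also carries a carbonyl oxygen outside the ring.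

Three bonds break: C2-C5, N7-O4 and C9-O6. One bond forms: C2-N7, so the pyridine ring passes from C5 to N7. C5-O6 rises to a double bond, and O4-C9 rises to a double bond as well. The nitro group, the benzene ring and the pyridine nitrogen stand outside these changes as drawn. What is new is carbon dioxide, built on C9 with O4 and the carbonyl oxygen, and an isocyanate group on C2, in which N7 bears C5 and C5 bears O6.

On geometries from B3LYP-D3(BJ)/def2-SVP throughout: electronic energies in the gas phase, with barriers from the reactant at its lowest located minimum. Between B3LYP/def2-SVP and B3LYP-D3(BJ)/def2-SVP this step's barrier moves by -0.3 kcal/mol: from 42.3 kcal/mol to 42.0 kcal/mol. Over 213 steps of the class, computed alike, that change has a median of -0.3 kcal/mol; its middle eight tenths run from -0.6 kcal/mol to -0.2 kcal/mol: this step lies inside that span. The class's median move, -0.3 kcal/mol, is small: what counts on a next step of this class computed alike is the allowance: the barrier at B3LYP/def2-SVP with the median added came within 0.3 kcal/mol of the barrier at B3LYP-D3(BJ)/def2-SVP in eight of ten or more of these steps. On this step itself 42.3 kcal/mol with the median added gives 42.0 kcal/mol, 0.0 kcal/mol from the 42.0 kcal/mol at B3LYP-D3(BJ)/def2-SVP: within that allowance; without the median added the miss is 0.3 kcal/mol; this step is itself among the 213 steps counted.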